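Notes to self on the vinyl azide plus isobutene step, `C=C[N:8]=[N+:2]=[N-:4].C[C:6](C)=[CH2:9]>>C=C[N:8]1[N:2]=[N:4][CH2:9][C:6]1(C)C`. Start with what sits where. In `C=C[N:8]=[N+:2]=[N-:4]` the vinyl group hangs on N8, N2 is the middle nitrogen with the formal positive charge, and N4 is the free end with the formal negative charge. In `C[C:6](C)=[CH2:9]` C6 carries both methyl groups and C9 is the bare methylene end. The new bonds are N8-C6 and N4-C9, so the substituted nitrogen meets the substituted carbon. The product `C=C[N:8]1[N:2]=[N:4][CH2:9][C:6]1(C)C` is a five-membered ring with three nitrogens in a row. C6-C9 and N8-N2 each drop to a single bond. The reacting atoms N8, N2, N4, C9 and C6 make a ring of five atoms at the transition state.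

What would one say with no numbers at hand? The forecaster reasoned that two pi bonds are traded for two sigma bonds while no bond is broken outright, so the reaction energy should be clearly negative. It expected the loss of the delocalisation between azide and vinyl group to take a bit of that back. For the barrier, the forecaster argued that the two methyl groups would push up the alkene's highest occupied orbital and bring it closer to the azide's lowest empty one. It thought that the vinyl group on N8 would make the azide a better electrophilic partner. The forecaster concluded that the barrier should come out as usual for an azide adding to a simple alkene.

Convention before any energy: energies are given in electronic energy at ωB97M-V/def2-TZVP//B3LYP-D3(BJ)/def2-SVP in the gas phase, unless something else is named, and a barrier is counted from the separated molecules. With that zero the saddle point stands for a 20.9 kcal/mol barrier in electronic energy above the separated molecules at ωB97M-V/def2-TZVP//B3LYP-D3(BJ)/def2-SVP in the gas phase. On the height of the climb, the blind forecast of 22.0 kcal/mol for the barrier in electronic energy above the separated molecules at ωB97M-V/def2-TZVP//B3LYP-D3(BJ)/def2-SVP in the gas phase lies 1.1 kcal/mol over the calculated value and counts as a hit. The product side comes with a reaction energy of -31.2 kcal/mol in electronic energy between the separate, relaxed molecules of the two sides at ωB97M-V/def2-TZVP//B3LYP-D3(BJ)/def2-SVP in the gas phase. The blind forecast of -30.0 kcal/mol for the reaction energy in electronic energy between the separate, relaxed molecules of the two sides at ωB97M-V/def2-TZVP//B3LYP-D3(BJ)/def2-SVP in the gas phase lies 1.2 kcal/mol over the calculated value and counts as a hit.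

Now the starting point of the count. The two partners can stick to each other ahead of the saddle point, and the same saddle point then stands for a 25.0 kcal/mol barrier in electronic energy above the complex of the two partners at ωB97M-V/def2-TZVP//B3LYP-D3(BJ)/def2-SVP in the gas phase. At the geometry's own level, counted from the complex of the two partners the barrier in electronic energy at B3LYP-D3(BJ)/def2-SVP in the gas phase is 5.3 kcal/mol higher than counted from the separated molecules. One caution: in a basis of this size each partner borrows the other's basis functions once the two are close, which lowers the complex and the transition state by a few kcal/mol against the separated molecules (basis-set superposition).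

Then the level of theory, geometries unchanged: on the geometries optimised at B3LYP-D3(BJ)/def2-SVP, the saddle point's and those of the minima on both sides, the barrier in electronic energy above the separated molecules in the gas phase comes to 13.8 kcal/mol at B3LYP-D3(BJ)/def2-SVP, 12.7 kcal/mol at B3LYP-D3(BJ)/6-31G(d), 19.5 kcal/mol at ωB97X-D/6-311+G(d,p), 18.3 kcal/mol at ωB97X-D/def2-SVP and 20.9 kcal/mol at ωB97M-V/def2-TZVP. Shifts against the geometry's own level, one at a time. For the other small basis, in electronic energy in the gas phase, the change from B3LYP-D3(BJ)/def2-SVP to B3LYP-D3(BJ)/6-31G(d)//B3LYP-D3(BJ)/def2-SVP lowers the barrier, counted from the separated molecules, by 1.2 kcal/mol. With the functional swapped, in electronic energy in the gas phase, the change from B3LYP-D3(BJ)/def2-SVP to ωB97X-D/def2-SVP//B3LYP-D3(BJ)/def2-SVP raises the barrier, counted from the separated molecules, by 4.4 kcal/mol. Finally, in electronic energy in the gas phase, the change from B3LYP-D3(BJ)/def2-SVP to ωB97X-D/6-311+G(d,p)//B3LYP-D3(BJ)/def2-SVP raises the barrier, counted from the separated molecules, by 5.7 kcal/mol.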